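Here are the bonds to make and break in `C[C:2](=O)[O:6][N-:9][C:4](=[O:7])[C:8](C)(C)c1cccc(F)c1>>C[C:2](=O)[O-:6].C[C:8](C)(c1cccc(F)c1)[N:9]=[C:4]=[O:7]`: C8-N9 forms, C8-C4 breaks and N9-O6 breaks. What else can you read off the drawing? C8 carries two methyl groups and the fluorinated benzene ring, and it trades its bond to C4 for a bond to N9. C4-N9 rises to a double bond. On the left the negative charge stands on N9; on the right it stands on O6, which has left with the acetyl carbon C2.

The step drawn here, read from left to right, is a Lossen rearrangement of an O-acyl hydroxamate anion to an isocyanate and a carboxylate ion.

So how high is the barrier of this step? Does one number answer that? What becomes of the number when you change the kind of energy, and what when you change the point from which you count?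

Before any energy, you need the convention: the level is ωB97M-V/def2-TZVP//B3LYP-D3(BJ)/ma-def2-SVP (with p functions on hydrogen) in a conductor-like polarizable continuum model of water, the energies are given in electronic energy and a barrier is counted from the reactant at its lowest located minimum, unless something else is named; the geometries were optimised in that medium too. The climb from the anion comes out as a barrier that comes to 31.3 kcal/mol in electronic energy above the reactant at its lowest located minimum at ωB97M-V/def2-TZVP//B3LYP-D3(BJ)/ma-def2-SVP (with p functions on hydrogen) in a conductor-like polarizable continuum model of water. Bring in zero-point energy and you reach a barrier that comes to 28.5 kcal/mol in electronic energy with zero-point energy above the reactant at its lowest located minimum at ωB97M-V/def2-TZVP//B3LYP-D3(BJ)/ma-def2-SVP (with p functions on hydrogen) in a conductor-like polarizable continuum model of water. What about enthalpy? Here the calculation has a barrier that comes to 29.2 kcal/mol in enthalpy above the reactant at its lowest located minimum at ωB97M-V/def2-TZVP//B3LYP-D3(BJ)/ma-def2-SVP (with p functions on hydrogen) in a conductor-like polarizable continuum model of water. Now take free energy, where the harmonic treatment gives a barrier that comes to 27.1 kcal/mol in free energy (harmonic, 1 atm) above the reactant at its lowest located minimum at ωB97M-V/def2-TZVP//B3LYP-D3(BJ)/ma-def2-SVP (with p functions on hydrogen) in a conductor-like polarizable continuum model of water. Change the treatment of the low modes and you have a barrier that comes to 27.7 kcal/mol in free energy (low modes after Grimme, 1 atm) above the reactant at its lowest located minimum at ωB97M-V/def2-TZVP//B3LYP-D3(BJ)/ma-def2-SVP (with p functions on hydrogen) in a conductor-like polarizable continuum model of water.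

One choice remains. The standard state of a free energy for dissolved species is the reference concentration or pressure at which each species is taken to be present. Change that reference, and the harmonic treatment gives a barrier that comes to 27.1 kcal/mol in free energy (harmonic, 1 M) above the reactant at its lowest located minimum at ωB97M-V/def2-TZVP//B3LYP-D3(BJ)/ma-def2-SVP (with p functions on hydrogen) in a conductor-like polarizable continuum model of water. With the low modes treated as before, you arrive at a barrier that comes to 27.7 kcal/mol in free energy (low modes after Grimme, 1 M) above the reactant at its lowest located minimum at ωB97M-V/def2-TZVP//B3LYP-D3(BJ)/ma-def2-SVP (with p functions on hydrogen) in a conductor-like polarizable continuum model of water.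

From where is all this counted? Each of these numbers starts from the reactant at its lowest located minimum. The path has a minimum of its own at the reactant end, and counting from that point you find a barrier that comes to 30.9 kcal/mol in electronic energy above the minimum at the reactant end of the path at ωB97M-V/def2-TZVP//B3LYP-D3(BJ)/ma-def2-SVP (with p functions on hydrogen) in a conductor-like polarizable continuum model of water.

Where does the step lead? The step shows a reaction energy of -36.9 kcal/mol in electronic energy between the minima at the two ends of the path at B3LYP-D3(BJ)/ma-def2-SVP (with p functions on hydrogen) in a conductor-like polarizable continuum model of water. It ends with a reaction energy of -32.1 kcal/mol in electronic energy between the minima at the two ends of the path at ωB97M-V/def2-TZVP//B3LYP-D3(BJ)/ma-def2-SVP (with p functions on hydrogen) in a conductor-like polarizable continuum model of water.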